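`O=[N+]([O-])c1cccc([C@@H:8]2[CH:5]=[CH:9][CH2:3][S:2]2(=O)=O)c1>>O=[N+]([O-])c1cccc(/[CH:8]=[CH:5]/[CH:9]=[CH2:3])c1.O=[S:2]=O`

`CC(C)(C)[C@@H:8]1[CH:5]=[CH:9][CH2:3][S:2]1(=O)=O>>CC(C)(C)/[CH:8]=[CH:5]/[CH:9]=[CH2:3].O=[S:2]=O`

The two reactions drawn here belong to one class: read from left to right, each is a cheletropic loss of sulfur dioxide from a 3-sulfolene to a diene.

The ring and everything that happens to it are the same in both reactions. In the 3-nitrophenyl member and in the tert-butyl member alike, the reactant is a five-membered cyclic sulfone, built from four carbons and one sulfur. The sulfur S2 carries two oxygens and is bonded to C3 and C8 within the ring. C3 is a methylene carbon joined to C9, a double bond links C9 and C5, and C5 is joined to C8, which holds one hydrogen and the substituent and is a stereocentre. Two bonds break, C8-S2 and C3-S2, both of them at S2, and no bond between new partners forms. In the drawn products, C8-C5 rises to a double bond, C9-C3 rises to a double bond, and C5-C9 drops to a single bond. The one group that is changed sits on C8, an atom that loses a bond, while C3 bears hydrogens alone. In the 3-nitrophenyl member that group is a benzene ring joined to C8 through one ring carbon, with a nitro group meta to that carbon; in the tert-butyl member it is a carbon bearing three methyl groups. The products are sulfur dioxide, which holds S2 and its two oxygens, and an open-chain diene running C8, C5, C9, C3, with the group at C8 and a methylene end at C3.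

A barrier means, for both members, the height above the reactant at its lowest located minimum; the barriers are given at B3LYP-D3(BJ)/def2-SVP, in the gas phase, all of them; at 1.0 kcal/mol or less a gap counts as too close to call; each structure is optimised at B3LYP-D3(BJ)/def2-SVP, and the harmonic frequencies are computed on it at the same level; 298.15 K and 1 atm, ideal gas, are the conditions of the free energies.

In electronic energy the calculation gives 16.4 kcal/mol for the 3-nitrophenyl member and 18.3 kcal/mol for the tert-butyl member, a gap of 1.9 kcal/mol with the 3-nitrophenyl member as the lower.

The 3-nitrophenyl member's barrier stands at 13.1 kcal/mol and the tert-butyl member's at 14.9 kcal/mol in free energy; between the two lies a gap of 1.8 kcal/mol, the 3-nitrophenyl member being the lower.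

Between electronic energy and free energy the two barriers move by -3.3 kcal/mol (the 3-nitrophenyl member) and -3.4 kcal/mol (the tert-butyl member); the gap between the two, counted as the tert-butyl member's barrier less the 3-nitrophenyl member's, changes from +1.9 kcal/mol to +1.8 kcal/mol, by 0.1 kcal/mol.

With 397 pairs of 293 reactions of this class counted, a single barrier moves by a median of 2.5 kcal/mol, the gap of a pair by a median of 0.4 kcal/mol, signs left aside; eight of ten gaps stay within 1.2 kcal/mol; among the 225 pairs with a called gap in electronic energy the order is the same in free energy for 179, the other way round for none and too close to call for 46; the count takes in this pair too.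

If a further pair of this class is in question, the gap in free energy is estimated as the gap in electronic energy, plus or minus 1.2 kcal/mol in eight cases of ten; the barriers themselves move at least twice as far: 2.5 kcal/mol in the median against 0.4 kcal/mol; what is counted is what the change of the kind of energy does to a pair's gap, not the error of the harmonic treatment.

The gap of this pair moves by 0.1 kcal/mol, which lies within the 1.2 kcal/mol that covers eight cases of ten; the order of the two holds, with the 3-nitrophenyl member the lower in electronic energy as in free energy.

How often such an estimate holds was counted on some computed cases of the class; for further cases it may hold less often.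

With the geometries unchanged, a better level, ωB97M-V/def2-TZVP, gives electronic barriers of 30.0 kcal/mol for the 3-nitrophenyl member and 31.0 kcal/mol for the tert-butyl member.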